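`COC(=O)[N-:3][N+:1](C)=[CH2:6].c1cc([C:8]#[CH:2])co1`

I need two new bonds, C6-C2 and N3-C8. I write the step down and read from it: `COC(=O)[N-:3][N+:1](C)=[CH2:6].c1cc([C:8]#[CH:2])co1>>COC(=O)[N:3]1[N:1](C)[CH2:6][CH:2]=[C:8]1c1ccoc1`. The step drawn here, read from left to right, is a 1,3-dipolar cycloaddition of an azomethine imine to an alkyne.

I take the left side atom by atom. N3 carries the negative charge and the methoxycarbonyl group. N1 carries the positive charge and a methyl group. N1 is bonded to N3 and double-bonded to C6, a methylene end. In the other partner, C8 and C2 are joined by a triple bond. C8 carries the furan ring, and C2 carries one hydrogen.

Now the right side. C6 is bonded to C2, and N3 is bonded to C8. C6-N1 drops to a single bond. C2-C8 is triple on the left and double on the right. The chain from N3 through N1 to C6 is closed by C2 and C8. The product has a five-membered ring. The formal charges on N3 and N1 are gone there. The methyl group stays on N1, the ester group stays on N3, and the furan ring stays on C8.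

That is all I can read from the drawing. I fix my terms for the numbers. Unless the sentence names something else, read every energy as electronic energy at B3LYP-D3(BJ)/def2-SVP in the gas phase and every barrier as measured from the complex of the two partners. For the bonds, by bond order is meant the Wiberg bond order in the IAO basis.

I follow the path from the reactant end. Where does the transition state lie? The transition state is reached at 25% of the stretch of the path in which the bonds change. Now I look at C6-C2 and N3-C8. The point at 25% of the stretch of the path in which the bonds change has an electronic energy at B3LYP-D3(BJ)/def2-SVP in the gas phase of 12.3 kcal/mol above the complex of the two partners, with 2.09 Å for C6-C2 (bond order 0.38), 2.64 Å for N3-C8 (0.14).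

How high is the climb? The calculation finds a 12.3 kcal/mol barrier at B3LYP-D3(BJ)/def2-SVP in the gas phase, in electronic energy, above the complex of the two partners. Beside it stands a 16.4 kcal/mol barrier at ωB97M-V/def2-TZVP//B3LYP-D3(BJ)/def2-SVP in the gas phase, in electronic energy, above the complex of the two partners.

How far have the two forming bonds come at the transition state? At the transition state the two forming bonds stand, on average, at 26% of their change in bond order; under 40% counts as early and over 60% as late, so it is early; the per cent of the stretch measures something else, the place on the way.

Do the two bonds change together or one after the other? Along the path C6-C2 changes before N3-C8. Where on the stretch does each bond reach the middle of its change? C6-C2 has made half of its change by 30% of the stretch of the path in which the bonds change, and N3-C8 has made half of its change by 63% of that stretch. The path runs in one stage.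

Then I look at N3-C8 and C6-C2 again. The point at 76% of the stretch of the path in which the bonds change has an electronic energy at B3LYP-D3(BJ)/def2-SVP in the gas phase of 20.1 kcal/mol below the complex of the two partners, with 1.54 Å for C6-C2 (bond order 0.97), 1.83 Å for N3-C8 (0.71). From the point at 76% of that stretch the energy has 31.4 kcal/mol yet to fall to the minimum at the product end of the path. For the whole step I have a -51.5 kcal/mol reaction energy at B3LYP-D3(BJ)/def2-SVP in the gas phase, in electronic energy, between the minima at the two ends of the path.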